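`CO[B:7](OC)[CH2:3][CH:2]=[CH2:9].FC(F)C[CH:1]=[O:8]`

The bonds to be made and broken, C9-C1, B7-O8 and C3-B7, carry their labels in the reaction as drawn: `CO[B:7](OC)[CH2:3][CH:2]=[CH2:9].FC(F)C[CH:1]=[O:8]>>CO[B:7](OC)[O:8][C@@H:1](CC(F)F)[CH2:9][CH:2]=[CH2:3]`. As drawn, from left to right, this step is an allylboration of an aldehyde. In the boron reagent, B7 bears two methoxy groups and an allyl chain attached through the methylene carbon C3; the next carbon, C2, carries the double bond to the terminal methylene carbon C9. In the aldehyde, C1 bears one hydrogen, the double bond to O8 and a methylene group, and that methylene group leads on to a carbon with two fluorine atoms and one hydrogen. C9 forms the new bond to C1, O8 forms the new bond to B7, and C3-B7 breaks, all in the same step. O8-C1 drops to a single bond, C9-C2 drops to a single bond, and C2-C3 rises to a double bond. At the saddle point, the six reacting atoms C1, O8, B7, C3, C2 and C9 stand in a ring, in a boat shape. In the product, B7 bears three oxygen atoms, and C1, a stereocentre as drawn, bears O8, C9, one hydrogen and the chain with the two fluorine atoms. In this class two molecules meet at the saddle point; level, geometries and harmonic frequencies: B3LYP-D3(BJ)/def2-SVP, gas phase; both barriers count from the separated molecules. Zero-point energy is what a molecule's vibrations keep at absolute zero; a barrier takes in its change from starting point to saddle point. +1.7 kcal/mol: that is the correction of this step, whose barrier is 6.3 kcal/mol in electronic energy and 8.0 kcal/mol with zero-point energy. Counted over 56 of the class's steps, the correction has a median of +1.9 kcal/mol; the middle four fifths reach from +1.4 kcal/mol to +2.4 kcal/mol; the step told here lies inside that range. With 1.9 kcal/mol added, the electronic barrier met the barrier with zero-point energy within 0.5 kcal/mol in at least four of five counted steps; the same serves for a further step of the class. The rule's answer for this step is 8.2 kcal/mol, the calculated barrier 8.0 kcal/mol; they part by 0.2 kcal/mol: inside the margin.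

How often such an estimate holds was counted on some computed cases of the class; for further cases it may hold less often.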